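`C[c:9]1[n:4][n:3](-c2cccc([N+](=O)[O-])c2)[c:1](=O)[o:8]1>>C[C:9]#[N+:4][N-:3]c1cccc([N+](=O)[O-])c1.O=[C:1]=[O:8]`

`C[Si](C)(C)C[n:3]1[n:4][c:9](C)[o:8][c:1]1=O>>C[Si](C)(C)C[N-:3][N+:4]#[C:9]C.O=[C:1]=[O:8]`

Each of the two reactions drawn here, read from left to right, is a loss of carbon dioxide from a 1,3,4-oxadiazol-2(3H)-one to a nitrile imine.

Both reactions start from the same five-membered ring, made of C1, N3, N4, C9 and O8. C1 carries a carbonyl oxygen outside the ring and stands between N3 and O8. C9 carries a methyl group and stands between O8 and N4. Two bonds break, C9-O8 and N3-C1, while N3 and N4 stay joined. No new bond forms between atoms that were apart. The ring opens at two places and comes apart into two fragments. One fragment is C1 with its carbonyl oxygen and O8: C1-O8 rises to a double bond, and this fragment is carbon dioxide. The other is the chain of C9, N4 and N3, the nitrile imine, in which C9-N4 is drawn as a triple bond, with a formal plus charge on N4 and a formal minus charge on N3. The methyl group stays on C9.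

The one change is the group on N3, an atom that loses a bond in the reaction. In the 3-nitrophenyl member, N3 is bonded directly to a carbon of a benzene ring, and a nitro group stands on that ring at the meta position. In the (trimethylsilyl)methyl member, N3 is bonded to a methylene carbon, and that carbon carries a silicon atom with three methyl groups. Each group stays on N3 in the nitrile imine.

Both members' barriers are counted from the reactant at its lowest located minimum; at 1.0 kcal/mol or less a gap counts as too close to call; both levels are asked on one set of geometries, optimised at B3LYP-D3(BJ)/def2-SVP; electronic energy and the gas phase hold for every barrier here.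

At B3LYP-D3(BJ)/def2-SVP, the 3-nitrophenyl member has a barrier of 53.0 kcal/mol and the (trimethylsilyl)methyl member one of 55.0 kcal/mol: the two lie 2.0 kcal/mol apart, and the 3-nitrophenyl member has the lower barrier.

At ωB97M-V/def2-TZVP the barrier is 58.5 kcal/mol for the 3-nitrophenyl member and 60.7 kcal/mol for the (trimethylsilyl)methyl member, a gap of 2.2 kcal/mol with the 3-nitrophenyl member as the lower.

With the change of level the 3-nitrophenyl member's barrier moves by +5.5 kcal/mol and the (trimethylsilyl)methyl member's by +5.7 kcal/mol; the gap, the (trimethylsilyl)methyl member's barrier less the 3-nitrophenyl member's, goes from +2.0 kcal/mol to +2.2 kcal/mol: a move of 0.2 kcal/mol.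

Taking the counted pairs of the class together, 86 pairs of 41 reactions, a gap moves by 0.1 kcal/mol in the median where a barrier moves by 5.6 kcal/mol (sizes alone), and by 0.8 kcal/mol or less in eight pairs of ten; where the gap is called at B3LYP-D3(BJ)/def2-SVP, in 29 pairs, the order holds at ωB97M-V/def2-TZVP in 28, turns in none and is too close to call in 1; the count holds this pair too.

If a further pair of this class is in question, the gap at ωB97M-V/def2-TZVP is usually found within 0.8 kcal/mol of the gap at B3LYP-D3(BJ)/def2-SVP; a single barrier is another matter: its median move, 5.6 kcal/mol, is at least twice the gap's, 0.1 kcal/mol; these numbers leave aside how near either level comes to the truth.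

With 0.2 kcal/mol, the move of this pair's gap lies within the 0.8 kcal/mol that eight of ten keep; the pair's order holds: the 3-nitrophenyl member has the lower barrier at B3LYP-D3(BJ)/def2-SVP and at ωB97M-V/def2-TZVP.

How often such an estimate holds was counted on some computed cases of the class; for further cases it may hold less often.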